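I start with what is drawn. The diene is `CO[c:5]1[cH:1][cH:4]o[cH:9]1`, a five-membered ring with one oxygen. C4 and C9 both sit next to that ring oxygen. C5 carries the methoxy group and is joined to C9. C1 carries only hydrogen and is joined to C4. The partner is `CC(=O)/[CH:3]=[CH:2]/Cl`. C3 bears the acetyl group. C2 bears the chlorine.

Now the bonds. C4-C2 forms. C9-C3 forms. C2-C3 drops to a single bond. C1-C5 rises to a double bond. The reacting atoms make a ring of six atoms at the saddle point, exo, with the enone s-cis. The product is `COC1=C[C@H]2O[C@@H]1[C@H](C(C)=O)[C@H]2Cl`, a bicycle with an oxygen bridge.

What would one expect from this alone? The forecaster reasoned that the methoxy group pushes density into the diene and should ease the climb. It reasoned that the acetyl group pulls density out of the alkene, while the chlorine was expected to add hardly any activation. The forecaster mistook the pairing of C4 with C2 for the natural electronic match, which is really C9 with C2, since the methoxy group makes C9 the nucleophilic end of the diene. For the energy of reaction, the forecaster argued that the new sigma bonds should outweigh the pi bonds given up. It thought that the cost of opening up the furan and of building the bridge would eat into that gain.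

I need a convention before any energy: barriers are counted from the separated molecules; unless something else is named they are given in electronic energy, in the gas phase, at ωB97M-V/def2-TZVP//B3LYP-D3(BJ)/def2-SVP. For the climb from that zero I get a barrier of 16.8 kcal/mol in electronic energy above the separated molecules at ωB97M-V/def2-TZVP//B3LYP-D3(BJ)/def2-SVP in the gas phase. On the height, the blind forecast of 18.0 kcal/mol for the barrier in electronic energy above the separated molecules at ωB97M-V/def2-TZVP//B3LYP-D3(BJ)/def2-SVP in the gas phase lies 1.2 kcal/mol over the calculated value and counts as a hit. The blind forecast of -16.0 kcal/mol for the reaction energy in electronic energy between the separate, relaxed molecules of the two sides at ωB97M-V/def2-TZVP//B3LYP-D3(BJ)/def2-SVP in the gas phase lies 4.1 kcal/mol over the calculated value.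

Next question: from where do I count? I move the starting point and keep the saddle point. The same saddle point then shows a barrier of 21.1 kcal/mol in electronic energy above the complex of the two partners at ωB97M-V/def2-TZVP//B3LYP-D3(BJ)/def2-SVP in the gas phase.

Now I keep the geometries and change the level. Side by side, with the saddle point and the minima on both sides kept as optimised at B3LYP-D3(BJ)/def2-SVP, the barrier in electronic energy above the separated molecules in the gas phase comes to 13.2 kcal/mol at B3LYP-D3(BJ)/def2-SVP, 16.9 kcal/mol at B3LYP-D3(BJ)/def2-TZVP, 13.6 kcal/mol at M06-2X/6-31G(d), 16.8 kcal/mol at ωB97X-D/6-311+G(d,p) and 16.8 kcal/mol at ωB97M-V/def2-TZVP.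

Solvent comes at the end. For the toluene continuum, going from the gas phase to the SMD (solvation model based on density) continuum model of toluene at B3LYP-D3(BJ)/def2-SVP, in electronic energy, moves the barrier, counted from the separated molecules, by 0.2 kcal/mol, which counts as about the same. For acetonitrile, going from the gas phase to the SMD (solvation model based on density) continuum model of acetonitrile at B3LYP-D3(BJ)/def2-SVP, in electronic energy, moves the barrier, counted from the separated molecules, by 0.9 kcal/mol, which counts as about the same.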